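`FC(F)/[N:6]=[CH:1]/[O:9][c:2]1ccccc1`

Look first at who sits where. N6 carries a difluoromethyl group and is double-bonded to C1, and C1 bears one hydrogen and O9. O9 holds the phenyl ring through its ring carbon C2. Here is the step as drawn: `FC(F)/[N:6]=[CH:1]/[O:9][c:2]1ccccc1>>FC(F)[N:6]([CH:1]=[O:9])[c:2]1ccccc1`. As drawn, from left to right, this step is a Chapman rearrangement.

What has to change? C2-N6 forms and C2-O9 breaks, while O9-C1 rises to a double bond and C1-N6 drops to a single bond.

How high should that climb be? The forecaster pictured the nitrogen lone pair attacking C2 in a concerted four-center shift. It reasoned that the unsubstituted phenyl ring would offer no help with negative charge gathering on it, and that the difluoromethyl group would make N6 a poorer nucleophile. It concluded that the barrier should stay high. For the reaction energy, the forecaster reasoned that an amide should be much more stable than its imidate isomer. It expected the difluoromethyl and phenyl groups on nitrogen to temper the drive, but it expected a clear step downhill.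

Now for the numbers. Barriers are counted from the reactant at its lowest located minimum; unless something else is named they are given in electronic energy, in the gas phase, at ωB97M-V/def2-TZVP//B3LYP-D3(BJ)/def2-SVP. On this footing, the calculation gives a barrier of 47.7 kcal/mol in electronic energy above the reactant at its lowest located minimum at ωB97M-V/def2-TZVP//B3LYP-D3(BJ)/def2-SVP in the gas phase. The blind forecast of 38.0 kcal/mol for the barrier in electronic energy above the reactant at its lowest located minimum at ωB97M-V/def2-TZVP//B3LYP-D3(BJ)/def2-SVP in the gas phase came out 9.7 kcal/mol too low.

You can quote that same saddle point in other kinds of energy. With zero-point energy included, you have a barrier of 45.8 kcal/mol in electronic energy with zero-point energy above the reactant at its lowest located minimum at ωB97M-V/def2-TZVP//B3LYP-D3(BJ)/def2-SVP in the gas phase. Go on to enthalpy, and you find a barrier of 45.7 kcal/mol in enthalpy above the reactant at its lowest located minimum at ωB97M-V/def2-TZVP//B3LYP-D3(BJ)/def2-SVP in the gas phase. Free energy then brings a barrier of 46.0 kcal/mol in free energy (harmonic, 1 atm) above the reactant at its lowest located minimum at ωB97M-V/def2-TZVP//B3LYP-D3(BJ)/def2-SVP in the gas phase.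

The treatment of low modes after Grimme gives each vibration an entropy between that of a harmonic oscillator and that of a free rotor, closer to the rotor the softer the vibration, while zero-point energy and enthalpy stay harmonic. That treatment yields a barrier of 45.9 kcal/mol in free energy (low modes after Grimme, 1 atm) above the reactant at its lowest located minimum at ωB97M-V/def2-TZVP//B3LYP-D3(BJ)/def2-SVP in the gas phase. The other standard state brings a barrier of 46.0 kcal/mol in free energy (harmonic, 1 M) above the reactant at its lowest located minimum at ωB97M-V/def2-TZVP//B3LYP-D3(BJ)/def2-SVP in the gas phase, and with the low modes handled the same way, a barrier of 45.9 kcal/mol in free energy (low modes after Grimme, 1 M) above the reactant at its lowest located minimum at ωB97M-V/def2-TZVP//B3LYP-D3(BJ)/def2-SVP in the gas phase.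

From where have you been counting? So far, from the reactant at its lowest located minimum. The minimum at the reactant end of the path is a starting point of its own, and from it you get a barrier of 49.1 kcal/mol in electronic energy above the minimum at the reactant end of the path at ωB97M-V/def2-TZVP//B3LYP-D3(BJ)/def2-SVP in the gas phase.

Where does the step lead? The path closes with a reaction energy in electronic energy between the minima at the two ends of the path at ωB97M-V/def2-TZVP//B3LYP-D3(BJ)/def2-SVP in the gas phase that comes to -14.3 kcal/mol. The calculation also has a reaction energy in electronic energy between the minima at the two ends of the path at B3LYP-D3(BJ)/def2-SVP in the gas phase that comes to -16.5 kcal/mol. The two sides show a reaction energy in electronic energy between the separate, relaxed molecules of the two sides at ωB97M-V/def2-TZVP//B3LYP-D3(BJ)/def2-SVP in the gas phase that comes to -17.7 kcal/mol. The blind forecast of -18.0 kcal/mol for the reaction energy in electronic energy between the separate, relaxed molecules of the two sides at ωB97M-V/def2-TZVP//B3LYP-D3(BJ)/def2-SVP in the gas phase came out 0.3 kcal/mol too low, which counts as a hit.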